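`CC(C)/[CH:5]=[S+:1]/[O-:7].O=C[CH:8]=[CH2:3]>>CC(C)[C@H:5]1[S:1][O:7][C@H:8](C=O)[CH2:3]1`

`CC(C)/[CH:5]=[S+:1]/[O-:7].NC(=O)[CH:8]=[CH2:3]>>CC(C)[C@H:5]1[S:1][O:7][C@H:8](C(N)=O)[CH2:3]1`

Taken from left to right as drawn, the one reaction is a 1,3-dipolar cycloaddition of a sulfine (a thiocarbonyl oxide) to an alkene and so is the other.

One thing separates the two drawings: the formyl group of the formyl member is a carbamoyl group in the carbamoyl member, with an amino group in place of the hydrogen on the carbonyl carbon. On the left-hand side of each reaction stand two molecules. One is the same sulfine in both, with an isopropyl group on C5, a double bond between C5 and S1, and O7 on S1; S1 is drawn with a positive charge and O7 with a negative one. The other is an alkene with an unsubstituted methylene end, C3, and a substituted end, C8, which bears the formyl or carbamoyl group. On the right-hand side of each stands one uncharged molecule with a ring of five atoms: C5, S1, O7, C8 and C3. Two bonds form: C5-C3 forms between the sulfine carbon and the methylene end, and O7-C8 forms between the oxygen and the substituted end. C5-S1 drops to a single bond, and C3-C8 drops to a single bond. On the left-hand side the changed group stands on C8, an alkene carbon; on the right-hand side it stands on C8, the ring carbon bonded to O7 and C3. Its carbonyl carbon is bonded directly to that atom on both sides, and the amino nitrogen of the carbamoyl member has the carbonyl carbon between it and C8.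

The same structures, those optimised at B3LYP-D3(BJ)/def2-SVP, are used at both levels; reaction energies are ranked with their signs, the more negative being the lower, and not ranked at 1.0 kcal/mol or less apart; either member's reaction energy is a difference between the separate, relaxed molecules of the two sides: right-hand side less left-hand side; gas phase and electronic energy are common to the four reaction energies.

For the reaction energy at B3LYP-D3(BJ)/def2-SVP the calculation returns -43.5 kcal/mol for the formyl member and -48.5 kcal/mol for the carbamoyl member; the difference comes to 5.0 kcal/mol, and the lower value belongs to the carbamoyl member.

The formyl member's reaction energy at B3LYP-D3(BJ)/def2-TZVP amounts to -24.6 kcal/mol, the carbamoyl member's to -29.6 kcal/mol; the carbamoyl member's reaction energy is the lower of the two, by 5.0 kcal/mol.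

The difference, the carbamoyl member's reaction energy less the formyl member's, is what a formal exchange would cost or give: the carbamoyl member's reaction forwards together with the formyl member's backwards.

On going from B3LYP-D3(BJ)/def2-SVP to B3LYP-D3(BJ)/def2-TZVP the reaction energy of the formyl member shifts by +18.9 kcal/mol, the one of the carbamoyl member by +18.9 kcal/mol; the difference is -5.0 kcal/mol both times: unchanged to the tenth.

In this class, where 480 pairs of 376 reactions are counted, by size, reaction energies shift by 18.3 kcal/mol in the median and differences change by 0.6 kcal/mol; eight in ten differences change by no more than 1.5 kcal/mol; a lower member can be named at B3LYP-D3(BJ)/def2-SVP in 374 pairs: at B3LYP-D3(BJ)/def2-TZVP the same member is lower in 329, the other in 2, and the call is too close in 43; this pair was itself counted.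

In the case of one more pair from this class, take the difference at B3LYP-D3(BJ)/def2-TZVP to be its value at B3LYP-D3(BJ)/def2-SVP: within 1.5 kcal/mol of that value eight times out of ten; in 329 of the 374 ranked pairs the lower member stays the same; one reaction energy alone shifts by 18.3 kcal/mol in the median, at least double the 0.6 kcal/mol of a difference; the 1.5 kcal/mol reflects how the differences scatter, not how accurate either level is.

The rule holds exactly here: the difference is the same to the tenth at both settings; the carbamoyl member stays the lower member, at B3LYP-D3(BJ)/def2-SVP and at B3LYP-D3(BJ)/def2-TZVP.

How often such an estimate holds was counted on some computed cases of the class; for further cases it may hold less often.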